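The bonds to be made and broken are read from the reaction `C[C:7]1=[CH:6][CH:11]=[C:9](c2ccco2)[CH2:12][CH2:4]1.[CH:10]#[CH:1]>>C[c:7]1[cH:6][cH:11][c:9](-c2ccco2)[cH:12][cH:4]1.[CH2:10]=[CH2:1]`: H12-C10 and H4-C1 form, H12-C12 and C4-H4 break. As drawn, from left to right, this step is a transfer of two hydrogens from a cyclohexadiene to an alkyne, drawn as one step. The cyclohexadiene `C[C:7]1=[CH:6][CH:11]=[C:9](c2ccco2)[CH2:12][CH2:4]1` is a six-membered carbon ring with double bonds C7-C6 and C11-C9, linked through the single bond C6-C11. C7 carries a methyl group and C9 a furan ring, attached through the furan carbon next to its oxygen. C6 and C11 each bear one hydrogen and stand between these two substituted atoms. The other two ring atoms, C12 and C4, are adjacent methylene carbons joined by the single bond C12-C4, with C12 bonded to C9 and C4 bonded to C7. H12 is one of the two hydrogens on C12, H4 one of the two on C4. The alkyne `[CH:10]#[CH:1]` is ethyne: C10 and C1 share a triple bond, and each bears one hydrogen. What is new in `C[c:7]1[cH:6][cH:11][c:9](-c2ccco2)[cH:12][cH:4]1` is a benzene ring, in which C12 and C4 each bear one hydrogen; `[CH2:10]=[CH2:1]` is ethene, with a double bond C10-C1, the former H12 on C10 and the former H4 on C1. The geometries come from B3LYP-D3(BJ)/def2-SVP; the barriers, electronic energies in the gas phase, count from the separated molecules. 34.2 kcal/mol at M06-2X/def2-TZVP, 34.4 kcal/mol at ωB97M-V/def2-TZVP: this step's barrier moves by +0.2 kcal/mol between the two. Computed alike, 46 steps of its class show a median move of 0.0 kcal/mol; eight of ten moves range from -0.4 kcal/mol to +0.6 kcal/mol: this step lies inside that span. Little comes from the class's median move, 0.0 kcal/mol, so look to the allowance; the class's median added to the barrier at M06-2X/def2-TZVP estimates the barrier at ωB97M-V/def2-TZVP for a next step computed alike, 0.6 kcal/mol being the allowance: eight of ten or more of the counted steps lay inside. Left as they are, this step's two barriers are 0.2 kcal/mol apart; with the median added the sum reads 34.2 kcal/mol and misses by 0.2 kcal/mol: within the allowance. This step does not belong to the 46 steps counted.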